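`COC(=O)[N-:9][N+:6](C)=[CH2:5].Clc1cccc([C:2]#[CH:1])c1>>COC(=O)[N:9]1[N:6](C)[CH2:5][CH:1]=[C:2]1c1cccc(Cl)c1`

`COC(=O)[N-:9][N+:6](C)=[CH2:5].N#CC[C:2]#[CH:1]>>COC(=O)[N:9]1[N:6](C)[CH2:5][CH:1]=[C:2]1CC#N`

The pair shown is made of two reactions of a single class: each time, from left to right as drawn, a 1,3-dipolar cycloaddition of an azomethine imine to an alkyne.

Both reactions start from the same azomethine imine: C5 is a methylene end, double-bonded to N6, which carries a methyl group and the formal plus charge, and the neighbouring N9 carries the formal minus charge and a methoxycarbonyl group. Its partner on the left-hand side is in each case an alkyne with a hydrogen on C1 and a substituent on C2. The right-hand side of each reaction is a single molecule with a five-membered ring made of N9, N6, C5, C1 and C2. That ring has two bonds that the left-hand side lacks: C5-C1 and N9-C2. C5-N6 drops to a single bond, the triple bond C1-C2 drops to a double bond, and both formal charges are gone.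

The one group that is changed is the one on C2. In the 3-chlorophenyl member a benzene ring is bonded to C2 through one of its carbons, and the chlorine stands meta to that carbon. In the cyanomethyl member a methylene carbon is bonded to C2, and the cyano group is attached to that methylene. On the left-hand side this group sits on an alkyne carbon; on the right-hand side it sits on the same C2, now a ring atom bonded to N9. On both sides, then, the group stands directly on an atom whose bonds change, while the chlorine and the cyano group lie further off.

Structures are not part of the comparison: reactants and products are the gas-phase ones in both media; which member has the lower, that is the more negative, reaction energy is said only for differences above 1.0 kcal/mol; only the medium changes; the reaction energies stay electronic and at B3LYP-D3(BJ)/def2-SVP; both reaction energies are defined alike: the difference between the separate, relaxed molecules of the two sides, with the left-hand side subtracted.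

The 3-chlorophenyl member's reaction energy in the gas phase amounts to -66.4 kcal/mol, the cyanomethyl member's to -72.5 kcal/mol; the difference comes to 6.1 kcal/mol, and the lower value belongs to the cyanomethyl member.

The reaction energies in a conductor-like polarizable continuum model of acetonitrile are -61.2 kcal/mol (the 3-chlorophenyl member) and -64.7 kcal/mol (the cyanomethyl member), so that the cyanomethyl member lies 3.5 kcal/mol lower.

The difference, the cyanomethyl member's reaction energy less the 3-chlorophenyl member's, is itself a reaction energy: that of a formal exchange, the cyanomethyl member's reaction run forwards and the 3-chlorophenyl member's run backwards.

On going from the gas phase to the conductor-like model of acetonitrile the reaction energy of the 3-chlorophenyl member shifts by +5.2 kcal/mol, the one of the cyanomethyl member by +7.8 kcal/mol; the difference was -6.1 kcal/mol and becomes -3.5 kcal/mol: a change of 2.6 kcal/mol.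

For this class the count runs over 263 pairs, which draw on 257 reactions: one reaction energy shifts by 5.7 kcal/mol and a pair's difference by 0.6 kcal/mol (median sizes); in eight pairs out of ten the difference changes by 1.3 kcal/mol at most; a lower member can be named in the gas phase in 197 pairs: in the conductor-like model of acetonitrile the same member is lower in 179, the other in none, and the call is too close in 18; this pair is one of the pairs counted for the class.

For one more pair from the class, no correction is applied: the difference in the gas phase is taken over in the conductor-like model of acetonitrile, and eight times out of ten that misses by 1.3 kcal/mol or less; the ranking is kept in 179 of 197 ranked pairs; single reaction energies are shifted at least twice as much, 5.7 kcal/mol against 0.6 kcal/mol in the median; whether the continuum model is right in itself, these counts do not say.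

Held against that rule, this pair's difference changes by 2.6 kcal/mol, outside the rule's 1.3 kcal/mol; and the cyanomethyl member keeps the lower reaction energy from the gas phase to the conductor-like model of acetonitrile.

How often such an estimate holds was counted on some computed cases of the class; for further cases it may hold less often.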